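In `C[CH2:1][OH:9].CC(C)[C:6](C)=[O:5]>>C[CH:1]=[O:9].CC(C)[C@H:6](C)[OH:5]` the bonds to be made are H1-C6 and H9-O5, and the bonds to be broken are H1-C1 and O9-H9. H1 passes from C1 to C6, and H9 passes from O9 to O5. C1-O9 rises to a double bond, and C6-O5 drops to a single bond. C1 bears a methyl group beside O9, while C6 bears a methyl group and an isopropyl group beside O5. The drawing turns `CCO` into `CC=O` and `CC(=O)C(C)C` into `CC(C)[C@H](C)O`. The step drawn here, read from left to right, is an uncatalysed transfer of two hydrogens from an alcohol to a carbonyl group.

The saddle point and the minima on both sides were optimised at B3LYP-D3(BJ)/def2-SVP; each other level discussed in this case is a single point on those geometries. Two questions stand open. How high is the barrier at each level, and how far does the number at each single-point level stand from the number at the geometry's own level? A third question concerns the two ends of the step: what does each level give for the reaction energy? The discussion concerns this one saddle point and these three levels alone.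

Unless the sentence names something else, read every energy as electronic energy at B3LYP-D3(BJ)/def2-SVP in the gas phase and every barrier as measured from the separated molecules. For the saddle point, the optimisation level yields a 21.1 kcal/mol barrier at B3LYP-D3(BJ)/def2-SVP in the gas phase, in electronic energy, above the separated molecules. The two sides of the step are separated by a 3.3 kcal/mol reaction energy at B3LYP-D3(BJ)/def2-SVP in the gas phase, in electronic energy, between the separate, relaxed molecules of the two sides.

The first single-point level to take is M06-2X/def2-TZVP. Its value for this saddle point is a 28.4 kcal/mol barrier at M06-2X/def2-TZVP//B3LYP-D3(BJ)/def2-SVP in the gas phase, in electronic energy, above the separated molecules. For the two sides of the step, the calculation has a 3.7 kcal/mol reaction energy at M06-2X/def2-TZVP//B3LYP-D3(BJ)/def2-SVP in the gas phase, in electronic energy, between the separate, relaxed molecules of the two sides. How far does that barrier stand from the one on which the geometries rest? Set against B3LYP-D3(BJ)/def2-SVP, M06-2X/def2-TZVP//B3LYP-D3(BJ)/def2-SVP raises the barrier, counted from the separated molecules, by 7.3 kcal/mol; both barriers are in electronic energy in the gas phase.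

Next in line, with another functional and the same basis set, is ωB97M-V/def2-TZVP. The same saddle point now comes out with a 29.7 kcal/mol barrier at ωB97M-V/def2-TZVP//B3LYP-D3(BJ)/def2-SVP in the gas phase, in electronic energy, above the separated molecules. The two sides of the step are separated here by a 3.5 kcal/mol reaction energy at ωB97M-V/def2-TZVP//B3LYP-D3(BJ)/def2-SVP in the gas phase, in electronic energy, between the separate, relaxed molecules of the two sides. The same question applies to this barrier, measured against the optimisation level once again. Set against B3LYP-D3(BJ)/def2-SVP, ωB97M-V/def2-TZVP//B3LYP-D3(BJ)/def2-SVP raises the barrier, counted from the separated molecules, by 8.6 kcal/mol; both barriers are in electronic energy in the gas phase.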